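`COC[C:9]1=[CH:2][C:3](=O)[C@@H:6]1C#N`

Start with the bond to be broken, C3-C6, and then look at C3-C2, C9-C6 and C2-C9 in this reaction: `COC[C:9]1=[CH:2][C:3](=O)[C@@H:6]1C#N>>COC/[C:9]([CH:2]=[C:3]=O)=[CH:6]/C#N`. As drawn, from left to right, this step is an electrocyclic ring opening of a cyclobutenone to a vinylketene. What do you have on the left? A ring of four carbons, C9, C2, C3 and C6. C9 and C2 share the ring double bond, C3 is the carbonyl carbon, and C6 is the saturated ring carbon, a stereocentre. What sits on those atoms? C9 carries a methoxymethyl group, C2 a hydrogen, and C6 a hydrogen and the cyano group. Now you cut the ring. C3-C6 breaks, the bond from the carbonyl carbon to the carbon with the cyano group. C2-C9 drops to a single bond. C3-C2 rises to a double bond, and C9-C6 rises to a double bond. What is new on the right? An open chain in which C3 bears two double bonds, one to oxygen and one to C2, and C6 bears its cyano group on a doubly bonded carbon. Barriers from the minimum at the reactant end of the path, in electronic energy, in the gas phase, on geometries optimised at B3LYP-D3(BJ)/def2-SVP. Between B3LYP/def2-SVP and B3LYP-D3(BJ)/def2-SVP this step's barrier moves by -0.5 kcal/mol: from 21.0 kcal/mol to 20.5 kcal/mol. Eight of ten of the 96 steps of its class computed alike show a move between -1.0 kcal/mol and -0.3 kcal/mol, with a median of -0.6 kcal/mol: this step lies inside that span. For a next step computed alike expect the barrier at B3LYP-D3(BJ)/def2-SVP within 0.4 kcal/mol of its barrier at B3LYP/def2-SVP plus the class's median: the sum lay that near in eight of ten or more of the steps counted. This step's own barriers, 21.0 kcal/mol at B3LYP/def2-SVP and 20.5 kcal/mol at B3LYP-D3(BJ)/def2-SVP, differ by 0.5 kcal/mol; the class's median added gives a sum of 20.4 kcal/mol, 0.1 kcal/mol away: within the allowance. This step is itself among the 96 steps counted.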